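Looking at `Cc1n(CC(N2CCN(c3ccc(Cl)c(c3)OC)CC2)=O)nc[c:4]1[Cl:2].c1[n-:7]ncc1>>O(C)c1cc(ccc1Cl)N1CCN(C(Cn2nc[c:4](-[n:7]3nccc3)c2C)=O)CC1.[Cl-:2]`, the forecaster reasoned that C4 should be a poor site for attack. It thought that C4 would be the most electron-rich position of a pyrazole. It reasoned that the ring would have no nitro, cyano or carbonyl group to hold the incoming charge.

What is the step as drawn? As drawn, the step is an attack of an anionic nucleophile on a halogen-bearing aromatic carbon. Two bonds change: C4-N7 forms and C4-Cl2 breaks. The chlorinated ring of the substrate has five atoms, two of them nitrogen. The neighbours of C4 in that ring are an unsubstituted carbon and a carbon bearing a methyl group.

How high should the barrier be? The forecaster judged that the large polar substrate would bind the pyrazolide strongly. It expected a steep climb from that bound state because negative charge would be pushed onto an electron-rich ring. Attraction between ion and dipole should offset much of that climb. The loss of translational and rotational entropy should add to the barrier.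

What should the saddle point look like? The forecaster pictured one concerted transition state with C4 strongly pyramidalised. It expected C4-Cl2 to be substantially stretched. The forecaster expected C4-N7 to be largely formed though clearly longer than in the product.

What does the calculation give for the height? Behind the geometries and energies stands OrbMol v2 (a neural network potential). Numbers mean gas-phase free energy (Grimme's treatment of low modes, 298 K, 1 atm), counted from the isolated molecules, save where noted. For this step the computed free energy profile has a 24.9 kcal/mol barrier. The blind forecast of 34.0 kcal/mol for the barrier came out 9.1 kcal/mol too high. The path began from one starting conformer.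

And the two sides of the reaction? The step as a whole carries a -27.8 kcal/mol reaction energy, between the separated, relaxed molecules of the two sides.

What do the two bonds look like at the transition state? GFN2-xTB gave the Wiberg bond orders and the charges. In the reactant the computation shows a C4-Cl2 distance of 1.72 Å in the path's first minimum. The optimised saddle point shows a bond order of 0.75 for C4-Cl2 in the transition structure and a C4-Cl2 distance of 1.90 Å at the saddle. The forecast of 2.20 Å for C4-Cl2 was 0.30 Å too long.

And the bond to the pyrazolide nitrogen? The product shows C4-N7 of length 1.41 Å at the product end. The saddle point shows a bond order of 0.44 for C4-N7 in the transition state and a C4-N7 distance of 1.87 Å at the saddle point. The guess of 1.82 Å for C4-N7 lay 0.05 Å too short. The potential approximates ωB97M-V in def2-TZVPD. One shift fitted to DFT on steps of this kind lowered the energy of the saddle point by three tenths of a kcal/mol.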